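Which groups sit on or next to the reacting atoms in `C/C(C1OCCO1)=[C:7]1\[CH2:5][C:8](=O)[O:9]1>>CC(C1OCCO1)=[C:7]=[O:9].O=[C:8]=[CH2:5]`? As drawn, from left to right, this step is a [2+2] cycloreversion of a 4-alkylidene beta-lactone to two ketenes.

C7 is a ring carbon with a double bond out of the ring. The other carbon of that double bond bears a methyl group and a dioxolanyl group, a five-membered ring attached through the carbon between its two oxygen atoms. C5 is a methylene carbon with two hydrogens. C8 is the carbonyl carbon of the lactone. O9 is the ring oxygen, and it links C7 to C8.

What stands on each side of the arrow? The left side holds one molecule, `C/C(=[C:7]1\[CH2:5][C:8](=O)[O:9]1)C1OCCO1`, with a four-membered ring of three carbons and one oxygen. The right side holds two molecules. `CC(=[C:7]=[O:9])C1OCCO1` is a ketene that bears the methyl and dioxolanyl groups on its carbon end and contains C7 and O9. `[CH2:5]=[C:8]=O` is the unsubstituted ketene, with a methylene end, and contains C5 and C8.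

Which bonds are gone, and which are new? C5-C7 breaks, and C8-O9 breaks. C5-C8 rises to a double bond. O9-C7 rises to a double bond.

Electronic energies in the gas phase are used throughout; reaction energies are differences between the separate, relaxed molecules of the two sides; both levels are run on one set of geometries, from B3LYP-D3(BJ)/def2-SVP.

At B3LYP-D3(BJ)/def2-SVP this step's reaction energy is 29.1 kcal/mol; at B3LYP-D3(BJ)/def2-TZVP it is 23.0 kcal/mol; the shift is -6.1 kcal/mol.

Within the class, over 54 counted steps, the median shift is -6.3 kcal/mol, with eight of ten between -7.4 kcal/mol and -6.0 kcal/mol; this step, one of those counted, lies inside that span.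

As to a further step of the class, take 6.3 kcal/mol off the value at B3LYP-D3(BJ)/def2-SVP, and the result estimates its reaction energy at B3LYP-D3(BJ)/def2-TZVP, usually to within 1.1 kcal/mol, that span's farthest reach from its median; such a margin covers the move from one level to the other and says nothing of the error left at the second.

For this step the rule yields 29.1 kcal/mol less 6.3 kcal/mol, that is 22.8 kcal/mol; the value computed at B3LYP-D3(BJ)/def2-TZVP is 23.0 kcal/mol, a gap of 0.2 kcal/mol, inside the margin.

How often such an estimate holds was counted on some computed cases of the class; for further cases it may hold less often.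

On the same geometries the more reliable ωB97M-V/def2-TZVP gives this step a reaction energy of +29.4 kcal/mol.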